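`C[C:8](C)([S@@+:5](c1cccc(F)c1)[CH2-:6])[CH3:7]`

Sulfur S5 carries a formal positive charge and three groups: a fluorophenyl ring, the methylene carbon C6 with a formal negative charge, and a tert-butyl group bound through its quaternary carbon C8. C7 is one of the methyl carbons on C8, and it bears H7. The step as drawn is `C[C:8](C)([S@@+:5](c1cccc(F)c1)[CH2-:6])[CH3:7]>>Fc1cccc([S:5][CH3:6])c1.C[C:8](C)=[CH2:7]`. As drawn, from left to right, this step is an alpha',beta elimination of a free sulfonium ylide over five centres, the ylide carbon taking the beta hydrogen, giving an alkene and a sulfide. H7-C6 forms, H7-C7 and C8-S5 break, and C7-C8 rises to a double bond. The forecaster reasoned that C6 is a very strong base. It should be able to remove an unactivated hydrogen. The forecaster judged that the carbon-sulfur bond at quaternary C8 should be weak. The forecaster expected the proton transfer and the loss of C8-S5 to run together and to quench charge separation along the whole path. That should hold the barrier down, while the unactivated hydrogen should push it up. The forecaster reasoned that two closed-shell neutral molecules should lie below a ylide with a formal charge pair. A weak carbon-sulfur bond and a carbon-hydrogen bond would be traded for a new carbon-hydrogen bond and a carbon-carbon pi bond. How high is the climb? What follows is electronic energy at ωB97M-V/def2-TZVP on geometries from B3LYP-D3(BJ)/def2-SVP in the gas phase, with each barrier counted from the reactant at its lowest located minimum, wherever nothing else is named. The calculation arrives at a 19.1 kcal/mol barrier in electronic energy above the reactant at its lowest located minimum at ωB97M-V/def2-TZVP//B3LYP-D3(BJ)/def2-SVP in the gas phase. The blind forecast of 22.0 kcal/mol for the barrier in electronic energy above the reactant at its lowest located minimum at ωB97M-V/def2-TZVP//B3LYP-D3(BJ)/def2-SVP in the gas phase turned out 2.9 kcal/mol too high. The minimum at the reactant end of the path offers a second starting point. Counted from there, the same saddle point carries a 19.2 kcal/mol barrier in electronic energy above the minimum at the reactant end of the path at ωB97M-V/def2-TZVP//B3LYP-D3(BJ)/def2-SVP in the gas phase. Next comes the level of theory: on the geometries optimised at B3LYP-D3(BJ)/def2-SVP, the saddle point's and those of the minima on both sides, the barrier in electronic energy above the reactant at its lowest located minimum in the gas phase comes to 9.4 kcal/mol at B3LYP-D3(BJ)/def2-SVP, 15.8 kcal/mol at M06-2X/6-311+G(d,p), 14.5 kcal/mol at ωB97X-D/def2-SVP and 19.1 kcal/mol at ωB97M-V/def2-TZVP. In electronic energy in the gas phase, the change from B3LYP-D3(BJ)/def2-SVP to M06-2X/6-311+G(d,p)//B3LYP-D3(BJ)/def2-SVP raises the barrier, counted from the reactant at its lowest located minimum, by 6.4 kcal/mol. Likewise, in electronic energy in the gas phase, the change from B3LYP-D3(BJ)/def2-SVP to ωB97X-D/def2-SVP//B3LYP-D3(BJ)/def2-SVP raises the barrier, counted from the reactant at its lowest located minimum, by 5.1 kcal/mol. The step ends with a reaction energy of -35.9 kcal/mol in electronic energy between the minima at the two ends of the path at ωB97M-V/def2-TZVP//B3LYP-D3(BJ)/def2-SVP in the gas phase. The calculation also reports a reaction energy of -40.6 kcal/mol in electronic energy between the minima at the two ends of the path at B3LYP-D3(BJ)/def2-SVP in the gas phase. The step further has a reaction energy of -30.7 kcal/mol in electronic energy between the separate, relaxed molecules of the two sides at ωB97M-V/def2-TZVP//B3LYP-D3(BJ)/def2-SVP in the gas phase. The blind forecast of -36.0 kcal/mol for the reaction energy in electronic energy between the separate, relaxed molecules of the two sides at ωB97M-V/def2-TZVP//B3LYP-D3(BJ)/def2-SVP in the gas phase turned out 5.3 kcal/mol too low.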